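The question: for the step `[BH3-:1][NH3+:7].C1CC1[N:3]=[CH2:4]>>[BH2:1][NH2:7].C1CC1[NH:3][CH3:4]`, how high is the barrier, how long are the changing bonds at the transition state, and where on the path does that transition state lie?

The forecaster reasoned that the boron-bound H1 would be electron rich and would pair with the electrophilic imine carbon C4, and that the acidic H7 on N7 would pair with the basic imine nitrogen N3. It reasoned that this complementary polarity would carry both hydrogens across in one cyclic arrangement. The forecaster thought the cyclopropyl group on N3 would have a small electronic effect, and it thought the ring would be conjugated in no strong way with the double bond. The forecaster assumed that the unsubstituted methylene end at C4 would leave the way open for H1, and it expected that to favour the transfer. The forecaster judged the boron-hydrogen bond to be weak and polarized toward hydrogen. It judged H7-N7 to be strong, and it expected that bond to loosen only once negative charge gathered on N3. H1 should therefore stand roughly midway between B1 and C4 with H1-C4 still long, and H7-N7 should be only slightly stretched from its normal length. The forecaster concluded that the whole transition state should sit near the middle of the path. It reasoned from all this to a value for the barrier above the complex.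

As drawn, from left to right, this step is a transfer of two hydrogens from an amine borane to an imine.

Partner A is `[BH3-:1][NH3+:7]`, which bears H1, B1, H7 and N7, and partner B is `[CH2:4]=[N:3]C1CC1`, which bears N3 and C4.

In the drawn structures H1 sits on B1, H7 sits on N7, and C4 is the methylene end of the double bond to N3. N3 also bears the three-membered ring, which takes no part in the bonds that change. B1 and N7 are joined on both sides of the arrow, and so are C4 and N3. H7-N3 and H1-C4 form, H7-N7 and B1-H1 break, and C4-N3 drops to a single bond.

Each transferred hydrogen stands between two atoms, so each calls for two lengths. Start with the geometry at carbon. In the calculation the path runs to H1-C4 measuring 1.11 Å at the product end of the path. The optimised structure has H1-C4 measuring 1.51 Å at the transition state. The forecast of 1.50 Å for H1-C4 came out 0.01 Å too short, which counts as a hit.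

Now the nitrogen that carries H7 at the outset. The computed path opens with H7-N7 measuring 1.04 Å at the reactant end of the path and continues to H7-N7 measuring 1.24 Å at the transition state. The forecast of 1.18 Å for H7-N7 came out 0.06 Å too short, which counts as a hit.

Two bonds of the four remain. Boron shows B1-H1 measuring 1.23 Å at the reactant end of the path and then B1-H1 measuring 1.35 Å at the transition state. At N3 the calculation has H7-N3 measuring 1.34 Å and then H7-N3 measuring 1.02 Å at the product end of the path.

How far has each bond come? Here by bond order is meant the Wiberg bond order in the IAO basis, by charge the IAO charge, at B3LYP-D3(BJ)/def2-SVP. The bond order of H7-N3 at the transition state, 0.39, and that of H1-C4, 0.35, are about the same. The bond order of B1-H1 at the transition state, 0.59, is larger than that of H7-N7, 0.51. The imine bond carries a bond order of 1.47 for C4-N3 at the transition state, and the bond between boron and nitrogen carries a bond order of 0.93 for B1-N7. On average the four forming and breaking bonds stand at 37% of their change in bond order. H7-N3, H1-C4, H7-N7 and B1-H1 are about equally far along at the transition state. Along the path the bonds change in one stage.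

Now the place of the saddle point on the path. The blind forecast that the transition state would be central does not hold: the transition state is early.

Next, the charge that crosses between the two molecules. In the calculation partner A has given up 0.09 e of charge at the transition state, and partner B has taken up 0.09 e of charge at the transition state.

Then the frontier orbitals of the two partners. One pairing has the HOMO of partner A at -7.4 eV at B3LYP-D3(BJ)/def2-SVP and the LUMO of partner B at -0.3 eV at B3LYP-D3(BJ)/def2-SVP. The opposite pairing has the HOMO of partner B at -7.0 eV at B3LYP-D3(BJ)/def2-SVP and the LUMO of partner A at 0.1 eV at B3LYP-D3(BJ)/def2-SVP. The gap from the HOMO of partner A to the LUMO of partner B at B3LYP-D3(BJ)/def2-SVP, 7.1 eV, and the gap from the HOMO of partner B to the LUMO of partner A at B3LYP-D3(BJ)/def2-SVP, 7.1 eV, are about the same.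

Last comes the energy. Unless something else is named, an energy here is an electronic energy at PBE0-D3(BJ)/def2-TZVP on geometries from B3LYP-D3(BJ)/def2-SVP in the gas phase, and a barrier is counted from the complex of the two partners. Across the whole path the calculation arrives at a reaction energy of -23.2 kcal/mol in electronic energy between the minima at the two ends of the path at PBE0-D3(BJ)/def2-TZVP//B3LYP-D3(BJ)/def2-SVP in the gas phase.

The saddle point can be split into what each molecule pays and what the two regain from each other. The electronic distortion energy of partner B at B3LYP-D3(BJ)/def2-SVP in the gas phase, 8.4 kcal/mol, is smaller than that of partner A, 27.3 kcal/mol. The 27.3 kcal/mol of electronic energy to distort partner A, the 8.4 kcal/mol of electronic energy to distort partner B and the electronic interaction energy of -30.1 kcal/mol between them add up to the barrier of 5.6 kcal/mol in electronic energy above the separated molecules at B3LYP-D3(BJ)/def2-SVP in the gas phase.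

There remains the figure for the step itself, and the calculation gives a barrier in electronic energy above the complex of the two partners at PBE0-D3(BJ)/def2-TZVP//B3LYP-D3(BJ)/def2-SVP in the gas phase that comes to 16.8 kcal/mol. The blind forecast of 19.0 kcal/mol for the barrier in electronic energy above the complex of the two partners at PBE0-D3(BJ)/def2-TZVP//B3LYP-D3(BJ)/def2-SVP in the gas phase came out 2.2 kcal/mol too high.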